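How does the ring open in `C[C:2]1=[CH:3][C:7](=O)[C@@:6]1(C)c1ccncc1>>C/[C:2]([CH:3]=[C:7]=O)=[C:6](\C)c1ccncc1`, and how high is the barrier of that step?

Start with the groups as drawn. The reactant has a four-membered ring of C2, C3, C7 and C6. C6 is the quaternary ring carbon: it bears a methyl group and a pyridine ring, joined through the carbon opposite the ring nitrogen. C7, next to it, is the ketone carbon with its double-bonded oxygen. C3 carries one hydrogen and is double-bonded to C2, and C2 bears the second methyl group.

The step drawn here, read from left to right, is an electrocyclic ring opening of a cyclobutenone to a vinylketene.

The bond that breaks is C7-C6, the single bond between the ketone carbon and the quaternary carbon. C7-C3 rises to a double bond, C3-C2 drops to a single bond, and C2-C6 rises to a double bond. The ring is gone in `C/[C:2]([CH:3]=[C:7]=O)=[C:6](\C)c1ccncc1`: C7 now stands between two double bonds, one to C3 and one to its oxygen, and C6 is joined to the rest of the chain through C2 alone.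

On geometries from B3LYP-D3(BJ)/def2-SVP throughout: electronic energies in the gas phase, with barriers from the minimum at the reactant end of the path.

The barrier of this step: 27.4 kcal/mol at M06-2X/def2-TZVP; 28.7 kcal/mol at ωB97M-V/def2-TZVP; the move, +1.3 kcal/mol.

The class's own record, 96 steps computed alike: a median move of +0.9 kcal/mol, eight of ten from +0.6 kcal/mol to +1.5 kcal/mol: this step lies inside that span.

For a next step of this class computed alike, add the class's median to its barrier at M06-2X/def2-TZVP and allow 0.6 kcal/mol either way for the barrier at ωB97M-V/def2-TZVP: it held in eight of ten or more of these steps.

This step's own two misses: 1.3 kcal/mol with nothing added, 0.4 kcal/mol with the median added (28.3 kcal/mol against 28.7 kcal/mol); the second is within the allowance.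

This step belongs to the 96 steps counted.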